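I start with the drawing. `CO[C:1]1=[CH:3][CH:5]=[CH:9]C1` is a five-membered ring with its double bonds at C1-C3 and C5-C9. The methoxy group is on C1. C9, at the other end of the diene, bears one hydrogen. C1 and C9 are both joined to the ring methylene. `CCC[CH:8]=[O:2]` is butanal: C8 carries the propyl group and a hydrogen, and it is double-bonded to O2.

Two new bonds must form, and the carbonyl can meet the diene either way round. I write down both ways. One joins C1 to C8 and C9 to O2: `CO[C:1]1=[CH:3][CH:5]=[CH:9]C1.CCC[CH:8]=[O:2]>>CCC[C@H:8]1[C@:1]2(OC)C[C@@H:9]([CH:5]=[CH:3]2)[O:2]1`. That is the ortho pairing. The other joins C9 to C8 and C1 to O2: `CO[C:1]1=[CH:3][CH:5]=[CH:9]C1.CCC[CH:8]=[O:2]>>CCC[C@H:8]1[C@@H:9]2C[C@@:1](OC)([CH:3]=[CH:5]2)[O:2]1`. That is the meta pairing, and in its product C1 carries both O2 and the methoxy oxygen. On either pairing C8-O2 drops to a single bond, C1-C3 and C5-C9 drop to single bonds, and C3-C5 rises to a double bond. Each pairing comes as endo and as exo, named by the propyl group. That makes four paths, with four products: endo ortho gives `CCC[C@@H]1O[C@@H]2C=C[C@@]1(OC)C2`, exo ortho gives `CCC[C@@H]1O[C@H]2C=C[C@]1(OC)C2`, endo meta gives `CCC[C@@H]1O[C@]2(OC)C=C[C@H]1C2`, and exo meta gives `CCC[C@H]1O[C@]2(OC)C=C[C@H]1C2`. In all four, the reacting atoms form a ring of six atoms at the transition state.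

The forecaster reasoned that the methoxy group would push electron density along the diene and make C9 the most nucleophilic carbon. That carbon should seek the electrophilic C8, and O2 should go to C1. The forecaster reasoned that the ortho pairing would fight this polarization. Both ortho paths should lie well above the meta paths. The forecaster thought that the propyl group would gain contact with the pi system of C3 and C5 in the endo form. It judged that endo would lie below exo in each pair, and that this gap would be smaller than the one between the pairings. The forecaster expected that the barriers would rise from endo meta through exo meta and endo ortho to exo ortho.

Unless something else is named, barriers are counted from the separated molecules and given in electronic energy, in the gas phase, at ωB97M-V/def2-TZVP//B3LYP-D3(BJ)/def2-SVP. The blind forecast that the barriers would rise in the order the endo meta path, the exo meta path, the endo ortho path and the exo ortho path holds as far as the calculation tells them apart: in rising order of the barrier in electronic energy above the separated molecules at ωB97M-V/def2-TZVP//B3LYP-D3(BJ)/def2-SVP in the gas phase: the endo meta path, 15.2 kcal/mol; the exo meta path, 16.7 kcal/mol; the endo ortho path, 24.7 kcal/mol, and the exo ortho path, 25.7 kcal/mol, about the same.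

I take the meta pair on its own now. The endo meta path is favoured over the exo meta path, of the paths computed, and the barrier in electronic energy above the separated molecules at ωB97M-V/def2-TZVP//B3LYP-D3(BJ)/def2-SVP in the gas phase of the endo meta path lies 1.5 kcal/mol below that of the exo meta path. Then I go across the pairings. Against the endo ortho path, the barrier in electronic energy above the separated molecules at ωB97M-V/def2-TZVP//B3LYP-D3(BJ)/def2-SVP in the gas phase of the endo meta path lies 9.5 kcal/mol below that of the endo ortho path. Set against the exo ortho path, the barrier in electronic energy above the separated molecules at ωB97M-V/def2-TZVP//B3LYP-D3(BJ)/def2-SVP in the gas phase of the endo meta path lies 10.5 kcal/mol below that of the exo ortho path.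

I want the transition states next. Charges are IAO charges and bond orders are Wiberg bond orders in the IAO basis, at B3LYP-D3(BJ)/def2-SVP. The transition state is central in all four paths. How far have the forming bonds come? I take the ortho pair: on average the two forming bonds stand at 46% of their change in bond order at the transition state of the endo ortho path, and on average the two forming bonds stand at 48% of their change in bond order at the transition state of the exo ortho path. Now the meta pair: on average the two forming bonds stand at 41% of their change in bond order at the transition state of the endo meta path, and on average the two forming bonds stand at 41% of their change in bond order at the transition state of the exo meta path. How evenly do the two forming bonds move on each path? In rising order of the synchronicity at the transition state: the exo meta path, 0.62, and the endo meta path, 0.64, about the same; the endo ortho path, 0.86, and the exo ortho path, 0.90, about the same. For the meta pair I can compare the two bonds by name. At the transition state of the endo meta path, C1-O2 is less advanced than C9-C8, and at the transition state of the exo meta path, C9-C8 is further along than C1-O2.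

I look at the diene ends, one path from each pairing, then its partner. The endo ortho path shows 0.19 e on C1 at the transition state of the endo ortho path, beside 0.00 e on C9. The exo ortho path shows 0.19 e on C1 at the transition state of the exo ortho path, beside 0.00 e on C9. The endo meta path shows 0.33 e on C1 at the transition state of the endo meta path, beside -0.16 e on C9. The exo meta path shows 0.33 e on C1 at the transition state of the exo meta path, beside -0.15 e on C9.

Now I turn to the carbonyl atoms, C8 before O2. In rising order of the charge on C8 at the transition state: the exo ortho path, 0.13 e, and the endo ortho path, 0.14 e, about the same; the endo meta path, 0.17 e, and the exo meta path, 0.17 e, about the same. Does the charge on C8 go along with the barrier here?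

Among the four paths, in every pair that differs in both, the lower barrier in electronic energy above the separated molecules at ωB97M-V/def2-TZVP//B3LYP-D3(BJ)/def2-SVP in the gas phase goes with the more positive charge on C8 at the transition state; in one further pair the barrier differs though that charge does not.

Next comes the charge on O2. In rising order of the charge on O2 at the transition state: the exo meta path, -0.55 e, and the endo meta path, -0.54 e, about the same; the endo ortho path, -0.47 e, and the exo ortho path, -0.46 e, about the same. Does the charge on O2 go along with the barrier here?

Among the four paths, in every pair that differs in both, the lower barrier in electronic energy above the separated molecules at ωB97M-V/def2-TZVP//B3LYP-D3(BJ)/def2-SVP in the gas phase goes with the more negative charge on O2 at the transition state; in one further pair the barrier differs though that charge does not.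

Now the reaction energies. In rising order of the reaction energy in electronic energy between the separate, relaxed molecules of the two sides at ωB97M-V/def2-TZVP//B3LYP-D3(BJ)/def2-SVP in the gas phase: the exo meta path, -13.3 kcal/mol, and the endo meta path, -12.7 kcal/mol, about the same; the endo ortho path, -7.8 kcal/mol, and the exo ortho path, -7.5 kcal/mol, about the same. Does the reaction energy go along with the barrier here?

Among the four paths, in every pair that differs in both, the lower barrier in electronic energy above the separated molecules at ωB97M-V/def2-TZVP//B3LYP-D3(BJ)/def2-SVP in the gas phase goes with the lower reaction energy between the separate, relaxed molecules of the two sides; in one further pair the barrier differs though the reaction energy does not.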